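The forecaster thought first of a fragmentation in which everything would happen in one go. The starting material is `C[CH2:5][CH:4](O)[NH:9][NH:1]C`, a hydrazine with a methyl group on N1 and, on the other nitrogen N9, a carbon C4 that carries a hydroxyl group and an ethyl group. With labels on the reacting atoms it reads `C[NH:1][NH:9][CH:4](O)[CH2:5]C`. The products as drawn are ethane, `C[CH3:5]`, and a dipole with a positive formal charge on N9 and a negative one on C4, `C/[N:1]=[NH+:9]\[CH-:4]O`. To get from one side to the other, C5-H1 forms, C4-C5 breaks and N1-H1 breaks.

The forecaster reasoned that the hydrogen would have to travel from N1 to C5 through a cycle made of H1, N1, N9, C4 and C5. It thought that such a cycle would force a bent approach of the hydrogen to C5. The forecaster argued that the carbon-carbon bond to be cut would be an ordinary single bond between saturated carbons. In the forecaster's view the hydroxyl group on C4 would help the emerging carbanion only slightly, and the methyl and ethyl groups should give no real acceleration. From this the forecaster concluded that the climb would be a costly one. The forecaster judged that the bonds given up should be worth more than those obtained. It reasoned that this balance should push the transition state toward the product side. The forecaster pictured C4-C5 already stretched at that point, and it expected C5-H1 to be on its way but still longer than a normal bond of its kind. The transition state, it guessed, would be late.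

Now to the optimised structures, beginning with the hydrogen that moves. The starting geometry has N1-H1 at 1.02 Å at the reactant end of the path. At the saddle point the same hydrogen sits between its two partners, with N1-H1 at 1.29 Å at the transition state and C5-H1 at 1.44 Å. For the new bond to carbon, the forecast of 1.45 Å for C5-H1 came out 0.01 Å too long, which counts as a hit. In ethane the finished bond shows up as C5-H1 at 1.10 Å at the product end of the path.

The carbon-carbon bond is the next thing to look at. It starts out with C4-C5 at 1.55 Å at the reactant end of the path, and the saddle point has C4-C5 at 2.50 Å at the transition state. The forecast of 2.20 Å for C4-C5 came out 0.30 Å too short.

Lengths tell only part of how far a bond has come, and a word on definitions is needed here: the charges are IAO charges and the bond orders are of Wiberg's kind, in the IAO basis, at B3LYP-D3(BJ)/def2-SVP. The calculation finds a bond order of 0.47 for C5-H1 at the transition state and a bond order of 0.47 for N1-H1. For the hydrogen transfer as a whole, along the path C5-H1 and N1-H1 change together. On the carbon skeleton, the bond order of C4-C5 at the transition state, 0.27, is smaller than that of N1-H1, 0.47. Counted as progress, C4-C5 has covered 72% of the way to its product bond order at the transition state, while N1-H1 has covered 49% of the way to its product bond order. The link from C4 to N9 shows a bond order of 1.36 for C4-N9. The departing carbon carries -0.26 e on C5 at the reactant end of the path and -0.46 e on C5 at the transition state. The three forming and breaking bonds have made 56% of their change in bond order on average. On where the saddle point lies along the way, the blind forecast that the transition state would be late does not hold: the transition state is central.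

That leaves the price of the step. For the energies, what follows is electronic energy at ωB97M-V/def2-TZVP on geometries from B3LYP-D3(BJ)/def2-SVP in the gas phase wherever nothing else is named, with each barrier counted from the minimum at the reactant end of the path. The two ends of the path are separated by a 30.7 kcal/mol reaction energy in electronic energy between the minima at the two ends of the path at ωB97M-V/def2-TZVP//B3LYP-D3(BJ)/def2-SVP in the gas phase. As for the climb itself, on the geometries optimised at B3LYP-D3(BJ)/def2-SVP, the saddle point's and those of the minima on both sides, the barrier in electronic energy above the minimum at the reactant end of the path in the gas phase comes to 63.1 kcal/mol at B3LYP-D3(BJ)/def2-SVP, 71.0 kcal/mol at M06-2X/def2-TZVP and 70.8 kcal/mol at ωB97M-V/def2-TZVP. The blind forecast of 58.0 kcal/mol for the barrier in electronic energy above the minimum at the reactant end of the path at ωB97M-V/def2-TZVP//B3LYP-D3(BJ)/def2-SVP in the gas phase came out 12.8 kcal/mol too low.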